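`FC(F)(F)O[C@H:6]1[CH2:4][C:1](c2ccccc2)=[N:9]1>>FC(F)(F)O/[CH:6]=[N:9]/[C:1](c1ccccc1)=[CH2:4]`

`c1ccc([C:1]2=[N:9][C@H:6](c3ccoc3)[CH2:4]2)cc1>>c1ccc([C:1](/[N:9]=[CH:6]/c2ccoc2)=[CH2:4])cc1`

The two reactions drawn here belong to one class: read from left to right, each is a four-electron ring opening of a 1-azetine.

What stays the same in the trifluoromethoxy member and the 3-furyl member is the core of the starting material. Each starts from a four-membered ring of three carbons and one nitrogen. Walking round the ring, C1 carries a phenyl group and a double bond to N9, and N9 is bonded to C6. C6 carries one hydrogen and the group that varies. C4 is a methylene bonded to both C6 and C1.

The bond changes are the same in both reactions. C4-C6 breaks and the ring opens, with no bond forming between atoms that were apart. C4-C1 rises to a double bond, N9-C6 rises to a double bond, and C1-N9 drops to a single bond.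

The one group that is changed stands on C6. In the trifluoromethoxy member, an oxygen is bonded to C6 and carries a trifluoromethyl group. In the 3-furyl member, a furan ring is bonded to C6 through a carbon that is not next to the ring oxygen. C6 is one end of the bond that breaks, so the changed group sits directly on a reacting atom.

Each product is an open chain running C4, C1, N9, C6. C4 is now a terminal methylene, C1 keeps the phenyl group, and C6 keeps its hydrogen and the varied group.

Which barrier is the lower is said only for gaps over 1.0 kcal/mol; one set of geometries, from the gas phase, serves both media; the two barriers have one kind of zero: the reactant at its lowest located minimum; every barrier below is an electronic energy at B3LYP-D3(BJ)/def2-SVP.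

In the gas phase the barrier is 27.1 kcal/mol for the trifluoromethoxy member and 27.1 kcal/mol for the 3-furyl member, alike to the tenth and so too close to call.

The barriers in a conductor-like polarizable continuum model of acetonitrile are 28.6 kcal/mol for the trifluoromethoxy member and 27.4 kcal/mol for the 3-furyl member; between the two lies a gap of 1.2 kcal/mol, the 3-furyl member being the lower.

The change from the gas phase to the conductor-like model of acetonitrile moves the trifluoromethoxy member's barrier by +1.5 kcal/mol and the 3-furyl member's by +0.3 kcal/mol; taken as the 3-furyl member's barrier less the trifluoromethoxy member's, the gap is 0.0 kcal/mol in the gas phase and -1.2 kcal/mol in the conductor-like model of acetonitrile, a move of 1.2 kcal/mol.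

Across 399 counted pairs of 336 reactions in this class, the same change of medium moves a barrier by 0.4 kcal/mol in the median and a pair's gap by 0.4 kcal/mol, sizes without sign; eight of ten gaps move by 0.9 kcal/mol or less; among the 266 pairs with a called gap in the gas phase the order is the same in the conductor-like model of acetonitrile for 248, the other way round for none and too close to call for 18; the count holds this pair too.

Turning to a further pair of the class, the estimate of the gap in the conductor-like model of acetonitrile is the gap in the gas phase, to within 0.9 kcal/mol in eight cases of ten; a barrier by itself moves by 0.4 kcal/mol in the median, no further than a gap (0.4 kcal/mol); these numbers are on the change of medium alone, not on how true the continuum model is.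

This pair's gap moves by 1.2 kcal/mol, beyond the 0.9 kcal/mol that eight of ten keep; and an order that cannot be called in the gas phase is called in the conductor-like model of acetonitrile: the lower barrier is the 3-furyl member's.

How often such an estimate holds was counted on some computed cases of the class; for further cases it may hold less often.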